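The bonds to make in `COC(=O)C[N+:8](=[CH2:5])[O-:1].c1coc([C:4]#[N:2])n1>>COC(=O)C[N:8]1[CH2:5][N:2]=[C:4](c2ncco2)[O:1]1` are C5-N2 and O1-C4. As drawn, from left to right, this step is a 1,3-dipolar cycloaddition of a nitrone to a nitrile. And the bonds to break? None is lost outright in the drawing: C5-N8 drops to a single bond, N2-C4 drops from a triple to a double bond, and N8-O1 is drawn as a single bond on both sides.

What are you looking at on the left? Take the nitrone. N8 carries the formal positive charge and has three neighbours: C5, a methylene end joined to it by the double bond; O1, which carries the formal negative charge; and a methylene carbon that bears the methyl ester group. The reacting ends of this unit are C5 and O1, and you can see that C5 bears two hydrogens.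

Now the nitrile. Its cyano group, C4 and N2, is attached to a five-membered ring of three carbons, one oxygen and one nitrogen. C4 is bonded to the ring carbon that stands between the ring oxygen and the ring nitrogen, and N2 is the bare end of the group.

Which end goes to which? The carbon end of the nitrone, C5, takes N2, and the oxygen end, O1, takes C4.

What is new in the product? A second ring of five atoms, made up of O1, N8, C5, N2 and C4, with the formal charges gone. N8 keeps the arm with the ester, and C4 keeps the first ring and now bears O1 as well.

Geometries from B3LYP-D3(BJ)/def2-SVP; on them electronic energies in the gas phase, barriers from the separated molecules. The barrier of this step: 4.5 kcal/mol at B3LYP-D3(BJ)/def2-SVP; 8.3 kcal/mol at ωB97M-V/def2-TZVP; the move, +3.8 kcal/mol. Its class, 36 steps computed alike, has a median of +3.2 kcal/mol for that change, with eight of ten from +1.3 kcal/mol to +4.0 kcal/mol: this step lies inside that span. The barrier at B3LYP-D3(BJ)/def2-SVP with the class's median added came within 1.9 kcal/mol of the barrier at ωB97M-V/def2-TZVP in eight of ten or more of these steps: allow for as much on a next step of the class. This step's own sum, 7.7 kcal/mol, misses its barrier at ωB97M-V/def2-TZVP by 0.6 kcal/mol: within the allowance; taken as it is, the barrier at B3LYP-D3(BJ)/def2-SVP misses that at ωB97M-V/def2-TZVP by 3.8 kcal/mol; this step is one of the 36 steps counted.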